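`[H]/N=[C:4](\[C:6](N)=[CH:8]/C)[N:2](C)C`

Which bonds have to be made and broken, and between which of the atoms N2, C4, C6 and C8? You start by reading the step: `[H]/N=[C:4](\[C:6](N)=[CH:8]/C)[N:2](C)C>>[H]/N=[C:4]1\[C-:6](N)[C@@H:8](C)[N+:2]1(C)C`. The class of this step gathers steps that start from one molecule, drawn from a public data set and recomputed alike, in each of which, as here, a carbon-nitrogen bond forms and a carbon-carbon double bond becomes a single bond. In the steps of one class the same bonds change and the same ones share an atom; the members have at most 10 non-hydrogen atoms.

What do you have at the start? It is one open-chain, uncharged molecule, and you can take it atom by atom. C4 carries three neighbours: a nitrogen that it holds by a double bond and that bears one hydrogen, the dimethylamino nitrogen N2, and C6. C6 carries an amino group and is double-bonded to C8. C8 carries one hydrogen and a methyl group.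

Where does the new bond go? N2-C8 forms, joining the dimethylamino nitrogen to the methyl-bearing carbon of the double bond. C6-C8 drops to a single bond. What is new in the product? You now see a four-membered ring made of N2, C4, C6 and C8. N2 bears four bonds to carbon and a formal positive charge, C6 bears a formal negative charge beside its amino group, and C8 is a stereocentre. And the saddle point? There the reacting atoms form a ring of four atoms.

Geometries from B3LYP-D3(BJ)/def2-SVP; on them electronic energies in the gas phase, barriers from the minimum at the reactant end of the path. The barrier of this step: 63.7 kcal/mol at B3LYP-D3(BJ)/def2-SVP; 63.2 kcal/mol at ωB97M-V/def2-TZVP; the move, -0.5 kcal/mol. For that change the class's median is -0.5 kcal/mol over 96 steps computed alike; eight of ten lie between -3.4 kcal/mol and +2.8 kcal/mol; this step lies inside that span. The class's median move is small, -0.5 kcal/mol, so it is the allowance that counts; what carries over to a next step computed alike is the barrier at B3LYP-D3(BJ)/def2-SVP plus the class's median, with an allowance of 3.3 kcal/mol, as an estimate of the barrier at ωB97M-V/def2-TZVP: eight of ten or more of the counted steps lay inside. With nothing added this step's barriers at B3LYP-D3(BJ)/def2-SVP and at ωB97M-V/def2-TZVP lie 0.5 kcal/mol apart; adding the median gives 63.2 kcal/mol and leaves 0.0 kcal/mol: within the allowance. This step is itself among the 96 steps counted.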